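`O=c1o[cH:5][cH:6][cH:8][cH:9]1.CC(=O)N[CH:1]=[CH2:3]`

Two bonds have to be made in this step, C9-C3 and C5-C1, and we write them against the whole reaction: `O=c1o[cH:5][cH:6][cH:8][cH:9]1.CC(=O)N[CH:1]=[CH2:3]>>CC(=O)N[C@@H:1]1[C@@H:5]2OC(=O)[C@@H:9]([CH:8]=[CH:6]2)[CH2:3]1`. As drawn, no bond breaks; the changes elsewhere are changes among double and single bonds.

Let us read the two molecules on the board. In `O=c1o[cH:5][cH:6][cH:8][cH:9]1` we have a six-membered ring that holds one oxygen. That oxygen joins C5 to the carbonyl carbon, and the carbonyl carbon is bonded to C9, so C5 and C9 are the two ring carbons that flank the ester group. In `CC(=O)N[CH:1]=[CH2:3]` the amide nitrogen sits on C1, and C3 is a methylene end.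

Now we follow the bonds around the ring. C3-C1 drops to a single bond. C9-C8 and C6-C5 each drop to a single bond, and C8-C6 rises to a double bond. We count the atoms in the drawn product: C5, C6, C8, C9, C3 and C1 make a six-membered carbon ring, and the ester group bridges C5 and C9.

The step drawn here, read from left to right, is a Diels-Alder reaction of a 2-pyrone with an alkene.

The drawings carry no energies, so we need a saddle point. The calculation locates it, with the minima on both sides, at B3LYP-D3(BJ)/def2-SVP. The other two levels on our board, B3LYP/def2-SVP and M06-2X/6-311+G(d,p), are single points on those geometries. From here on, energies are given in electronic energy at B3LYP-D3(BJ)/def2-SVP in the gas phase and a barrier is counted from the complex of the two partners, unless something else is named.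

We have two questions to write down. What does going to each single-point level do to the barrier? And how high does the barrier stand at each level? We take the level with the same basis set to begin with, then the one whose name differs in both parts.

With B3LYP-D3(BJ)/def2-SVP as the reference, B3LYP/def2-SVP//B3LYP-D3(BJ)/def2-SVP gives a barrier, counted from the complex of the two partners, that is 3.0 kcal/mol higher, in electronic energy in the gas phase. Now we turn to the level whose name differs in both parts. With B3LYP-D3(BJ)/def2-SVP as the reference, M06-2X/6-311+G(d,p)//B3LYP-D3(BJ)/def2-SVP moves the barrier, counted from the complex of the two partners, by no more than 0.3 kcal/mol, in electronic energy in the gas phase: the two values count as about the same.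

Those are the shifts. The barriers themselves come next, in the same order, with the reference at the head. One set of structures, the saddle point and the minima on both sides as optimised at B3LYP-D3(BJ)/def2-SVP, gives a barrier in electronic energy above the complex of the two partners in the gas phase of 28.8 kcal/mol at B3LYP-D3(BJ)/def2-SVP, 31.8 kcal/mol at B3LYP/def2-SVP and 29.1 kcal/mol at M06-2X/6-311+G(d,p).

There remains the other end of the path, the bicyclic product with both new bonds in place. How far apart do the two ends lie? For the minima around this saddle point, the calculation arrives at a -10.7 kcal/mol reaction energy at B3LYP-D3(BJ)/def2-SVP in the gas phase, in electronic energy, between the minima at the two ends of the path. The first single point on those minima comes to a -9.9 kcal/mol reaction energy at B3LYP/def2-SVP//B3LYP-D3(BJ)/def2-SVP in the gas phase, in electronic energy, between the minima at the two ends of the path. The second entry on our board is a -16.2 kcal/mol reaction energy at M06-2X/6-311+G(d,p)//B3LYP-D3(BJ)/def2-SVP in the gas phase, in electronic energy, between the minima at the two ends of the path.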